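`C[N-:4][N+:9]#[C:6]C(F)(F)F.CC(=O)O[CH:8]=[CH2:2]`

Let us draw the ring of atoms in which the bonds change. At the saddle point the reacting atoms form a ring of five: N4, N9 and C6 from one molecule, C8 and C2 from the other. The three-atom partner is `C[N-:4][N+:9]#[C:6]C(F)(F)F`. Its N4 carries a methyl group and the formal negative charge, N9 the formal positive charge, and C6 bears the trifluoromethyl group. The two-atom partner is `CC(=O)O[CH:8]=[CH2:2]`. Here C8 holds the acetoxy group and C2 is the methylene end.

Now we join them up. C6-C8 forms and N4-C2 forms. The triple bond C6-N9 drops to a double bond, and the double bond C8-C2 drops to a single bond. What we get is `CC(=O)O[C@@H:8]1[C:6](C(F)(F)F)=[N:9][N:4](C)[CH2:2]1`, with the acetoxy carbon C8 next to the carbon that carries the trifluoromethyl group, and the methylene C2 on the methylated nitrogen N4.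

We have one set of structures for all of this: the saddle point and the minima on both sides were optimised at B3LYP-D3(BJ)/def2-SVP in the gas phase, and every other level we name is a single point on those structures. Before any energy goes on the board, the convention: unless something else is named, an energy here is an electronic energy at B3LYP-D3(BJ)/def2-SVP in the gas phase, and a barrier is counted from the separated molecules.

How high is the barrier at the level of the geometries, and what does each of the other levels make of the same saddle point? Let us write them side by side: the barrier in electronic energy above the separated molecules in the gas phase, always with the saddle point and the minima on both sides as optimised at B3LYP-D3(BJ)/def2-SVP, comes to 2.8 kcal/mol at B3LYP-D3(BJ)/def2-SVP, 11.1 kcal/mol at B3LYP/def2-SVP, 2.6 kcal/mol at B3LYP-D3(BJ)/6-31G(d), 2.8 kcal/mol at PBE0-D3(BJ)/def2-SVP and 10.2 kcal/mol at ωB97X-D/def2-TZVP.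

And what of the energy of the whole step? At the level of the geometries the calculation finds a reaction energy of -68.9 kcal/mol in electronic energy between the separate, relaxed molecules of the two sides at B3LYP-D3(BJ)/def2-SVP in the gas phase. Leaving the dispersion term away, we get a reaction energy of -60.2 kcal/mol in electronic energy between the separate, relaxed molecules of the two sides at B3LYP/def2-SVP//B3LYP-D3(BJ)/def2-SVP in the gas phase. With the other basis set we write a reaction energy of -68.8 kcal/mol in electronic energy between the separate, relaxed molecules of the two sides at B3LYP-D3(BJ)/6-31G(d)//B3LYP-D3(BJ)/def2-SVP in the gas phase. Next on the board comes a reaction energy of -77.7 kcal/mol in electronic energy between the separate, relaxed molecules of the two sides at PBE0-D3(BJ)/def2-SVP//B3LYP-D3(BJ)/def2-SVP in the gas phase. The list closes with a reaction energy of -67.6 kcal/mol in electronic energy between the separate, relaxed molecules of the two sides at ωB97X-D/def2-TZVP//B3LYP-D3(BJ)/def2-SVP in the gas phase.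

Now back to the barrier, and the shifts against the level of the geometries, in the same order. What does the dispersion term do here? The answer is that at B3LYP-D3(BJ)/def2-SVP, in electronic energy, the D3(BJ) dispersion term lowers the barrier, counted from the separated molecules, by 8.3 kcal/mol. For the other basis set, set against B3LYP-D3(BJ)/def2-SVP, B3LYP-D3(BJ)/6-31G(d)//B3LYP-D3(BJ)/def2-SVP moves the barrier, counted from the separated molecules, by 0.2 kcal/mol, which counts as about the same, both in electronic energy in the gas phase. Then the next level: set against B3LYP-D3(BJ)/def2-SVP, PBE0-D3(BJ)/def2-SVP//B3LYP-D3(BJ)/def2-SVP moves the barrier, counted from the separated molecules, by 0.0 kcal/mol, which counts as about the same, both in electronic energy in the gas phase. And for the one that remains, set against B3LYP-D3(BJ)/def2-SVP, ωB97X-D/def2-TZVP//B3LYP-D3(BJ)/def2-SVP raises the barrier, counted from the separated molecules, by 7.4 kcal/mol, both in electronic energy in the gas phase.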